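Study notes, one step: `C1C[N+:1]([O-:8])=[CH:5]C1.C[N:7]=[C:3]=O>>C[N:7]1[C@H:5]2CCC[N:1]2[O:8][C:3]1=O`.

Partner A is `[O-:8][N+:1]1=[CH:5]CCC1`, which bears N1, C5 and O8, and partner B is `C[N:7]=[C:3]=O`, which bears C3 and N7. Reading the drawing: in partner A, N1 and C5 sit in a five-membered ring, O8 hangs on N1, and C5 carries one hydrogen and a ring methylene. N1 has the formal plus and O8 the formal minus. In partner B, a methyl group sits on N7, and C3 carries a doubly bonded oxygen.

Two bonds form, C5-N7 and O8-C3, and they close a new five-membered ring of N1, C5, N7, C3 and O8. C5-N1 drops to a single bond, and so does N7-C3.

As drawn, from left to right, this step is a 1,3-dipolar cycloaddition of a nitrone to an isocyanate.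

Convention for these notes: by bond order is meant the Wiberg bond order in the IAO basis, by charge the IAO charge, at B3LYP-D3(BJ)/def2-SVP.

Open questions: which partner gives electrons to which, which new bond has come further at the saddle point, how high is the climb, and where does the step end?

Electrons: which pairing of frontier orbitals has the narrower gap? The gap from the HOMO of partner B to the LUMO of partner A at B3LYP-D3(BJ)/def2-SVP, 7.2 eV, is larger than the gap from the HOMO of partner A to the LUMO of partner B at B3LYP-D3(BJ)/def2-SVP, 6.5 eV. And the atoms that meet? O8 carries -0.52 e on O8 at the reactant end of the path and then -0.37 e on O8 at the transition state. N7 carries -0.28 e on N7 at the reactant end of the path and then -0.46 e on N7 at the transition state.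

Now the path itself: the path runs in one stage. The transition state is exo, and its reacting atoms form a ring of five atoms. The optimised structure has lengths of 2.35 Å for C5-N7 and 1.68 Å for O8-C3 at the transition state. The new bonds end up with C5-N7 at 1.45 Å at the product end of the path and O8-C3 at 1.38 Å.

Which new bond has come further? C5-N7 has made 19% of its change in bond order at the transition state, and O8-C3 has made 56% of its change in bond order. Along the path C5-N7 lags behind O8-C3.

What remains of the two drawn double bonds at this point? The calculation has a C5-N1 bond order of 1.53 at the transition state and an N7-C3 bond order of 1.57.

Where does this point lie between the two ends? On average the two forming bonds stand at 37% of their change in bond order, and this is an early transition state.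

On to the energies: unless the sentence names something else, read every energy as free energy (low modes after Grimme, 1 M) at ωB97M-V/def2-TZVP on geometries from B3LYP-D3(BJ)/def2-SVP in the gas phase and every barrier as measured from the separated molecules.

How high is the climb? The calculation arrives at a barrier of 20.9 kcal/mol above the separated molecules, in free energy (low modes after Grimme, 1 M) at ωB97M-V/def2-TZVP//B3LYP-D3(BJ)/def2-SVP in the gas phase.

Where does the step end? Past the saddle point comes a reaction energy of -20.6 kcal/mol between the separate, relaxed molecules of the two sides, in free energy (low modes after Grimme, 1 M) at ωB97M-V/def2-TZVP//B3LYP-D3(BJ)/def2-SVP in the gas phase.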